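Two things sit on or beside the reacting atoms as drawn in `Cl[C:1]1=[CH:2]C[CH:7]=[CH:5]1.c1coc([CH:9]=[O:4])n1>>Cl[C:1]1=[CH:5][C@@H:7]2C[C@H:2]1[C@H:9](c1ncco1)[O:4]2`: a chlorine on C1, next to the ring carbon C2, and the group on the carbonyl carbon C9. The diene is `Cl[C:1]1=[CH:2]C[CH:7]=[CH:5]1` in both reactions, with its ends at C2 and C7. The partner is the aldehyde `[O:4]=[CH:9]c1ncco1` in the oxazol-2-yl member and `CCC[CH:9]=[O:4]` in the propyl member. The one change is the group on C9, and it stands on an atom that gains a bond: C2-C9 forms, and C7-O4 forms at the other end of the diene. In the same step C9-O4, C2-C1 and C5-C7 drop to single bonds, and C1-C5 rises to a double bond. The new ring runs through C2, C1, C5, C7, O4 and C9, six atoms in all.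

The forecaster reasoned that the oxazol-2-yl group would withdraw electron density from the carbonyl and make C9 more electrophilic. The propyl group should donate weakly and leave C9 less electrophilic. Conjugation between the ring and the free aldehyde would be spent as C9 pyramidalizes; that loss should moderate the advantage. The forecaster concluded that the oxazol-2-yl member would have the lower barrier, and it guessed the size of the gap. The setting, unless another is named: electronic energy, ωB97M-V/def2-TZVP//B3LYP-D3(BJ)/def2-SVP, the gas phase, with a barrier measured from the separated molecules. On the ranking of the two members: the blind forecast that the oxazol-2-yl member would have the lower barrier holds: the barrier in electronic energy above the separated molecules at ωB97M-V/def2-TZVP//B3LYP-D3(BJ)/def2-SVP in the gas phase for the oxazol-2-yl member, 15.7 kcal/mol, is lower than that for the propyl member, 20.2 kcal/mol. The blind forecast of 3.0 kcal/mol for the gap by which the oxazol-2-yl member would lie below the other, both barriers taken in electronic energy above the separated molecules at ωB97M-V/def2-TZVP//B3LYP-D3(BJ)/def2-SVP in the gas phase, came out 1.5 kcal/mol too small, which counts as a hit. In the calculation, the barrier in electronic energy above the separated molecules at ωB97M-V/def2-TZVP//B3LYP-D3(BJ)/def2-SVP in the gas phase of the propyl member lies 4.5 kcal/mol above that of the oxazol-2-yl member.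

Each member's transition state comes next, and bond orders are Wiberg bond orders in the IAO basis, at B3LYP-D3(BJ)/def2-SVP. The group stands on C9. The next bond to ask about is C2-C9. The two members are about the same in the mean share of their change in bond order that the two forming bonds have made and the share of its change in bond order that C2-C9 has made, all at the transition state. The other forming bond is C7-O4. C7-O4 stands at 41% of its change in bond order at the transition state of the oxazol-2-yl member, and C7-O4 stands at 36% of its change in bond order at the transition state of the propyl member. At the transition state of the propyl member, C2-C9 is further along than C7-O4. On how evenly the two forming bonds change, the synchronicity at the transition state of the oxazol-2-yl member, 0.88, is larger than that at the transition state of the propyl member, 0.81. As for the position along the path, the transition state is central in both members.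

Both paths end in a ring-closed product, `ClC1=C[C@@H]2C[C@H]1[C@H](c1ncco1)O2` for the oxazol-2-yl member and `CCC[C@H]1O[C@H]2C=C(Cl)[C@@H]1C2` for the propyl member. The reaction energy in electronic energy between the separate, relaxed molecules of the two sides at ωB97M-V/def2-TZVP//B3LYP-D3(BJ)/def2-SVP in the gas phase for the propyl member, -12.3 kcal/mol, is higher than that for the oxazol-2-yl member, -13.5 kcal/mol. For a second look at the two barriers, the barrier in electronic energy above the separated molecules at B3LYP-D3(BJ)/def2-SVP in the gas phase for the propyl member, 16.5 kcal/mol, is higher than that for the oxazol-2-yl member, 12.7 kcal/mol.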